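As drawn, each partner carries a bromine on a reacting carbon. In the nitrile oxide `[O-:1][N+:6]#[C:8]Br`, bromine sits directly on C8. C8 is triply bonded to N6, which bears the formal positive charge, and N6 is bonded to O1, which bears the formal negative charge. The other partner, the ketone `O=C1CC[CH:3]=[C:9]1Br`, has a ring of five carbons: the carbonyl carbon, two methylene groups, C3 and C9. Its bromine sits on C9, which is also bonded to the carbonyl carbon. C3 bears one hydrogen and is bonded to a methylene group of the ring. C3 and C9 are joined by the ring's carbon-carbon double bond.

With labels on the reacting atoms, the reaction reads `Br[C:8]#[N+:6][O-:1].O=C1CC[CH:3]=[C:9]1Br>>O=C1CC[C@@H:3]2[C:8](Br)=[N:6][O:1][C@:9]12Br`. In this step, C8-C3 forms, O1-C9 forms, C8-N6 drops to a double bond and C3-C9 drops to a single bond. Every atom of the two partners stays in the product, `O=C1CC[C@@H]2C(Br)=NO[C@]12Br`, which carries no formal charges.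

The product has a new five-membered ring, made up of C3, C8, N6, O1 and C9, and this ring shares C3 and C9 with the original carbocycle. The bromine from the nitrile oxide stays on C8, which is now a ring carbon double-bonded to N6. The bromine of the ketone stays on C9, which also bears O1, the carbonyl carbon and C3. C3 keeps its hydrogen and its methylene neighbour, and it stands between the two bromine-bearing carbons. The carbonyl group and both methylene groups are unchanged, with the carbonyl now next to C9 at the ring fusion. C3 and C9 are drawn as stereocentres.

For this reaction's class there is a card, counted over 34 reactions that we computed ourselves; as drawn, each is a 1,3-dipolar cycloaddition of a nitrile oxide to an alkene, and each has a path that joins its two ends; all of them pair a nitrile oxide with a cyclic enone, and have 10 to 12 non-hydrogen atoms in all. A barrier counts from the separated molecules; all energies are electronic, at ωB97M-V/def2-TZVP//B3LYP-D3(BJ)/def2-SVP in the gas phase. On the card the middle eight tenths of the barriers run from 8.8 kcal/mol to 15.0 kcal/mol, around a median of 12.2 kcal/mol. How far such an estimate carries, the members show: left out in turn and given the median of the others, they are missed by 2.3 kcal/mol on the mean; for 41% of them the estimate lies within two kcal/mol. This reaction's own estimate, made without it, is 12.3 kcal/mol. Its calculated barrier is 11.6 kcal/mol. That lies inside the span of the card's middle eight tenths. At 0.7 kcal/mol too high, the estimate's miss is smaller than the card's mean error of 2.3 kcal/mol. At the saddle point, C8-C3: between 2.11 Å and 2.26 Å in eight of ten of the card's reactions, 2.21 Å by the card's estimate, 2.16 Å in the calculation; O1-C9: between 2.16 Å and 2.56 Å in eight of ten of the card's reactions, 2.30 Å by the card's estimate, 2.51 Å in the calculation. The saddle point is early, judged by how far the bond changes have come.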